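How far along its path does the saddle point of this step lie, and does the step go with its class?

Start with the groups that sit on the reacting atoms, and keep the drawing in front of you: `C/[N:4]=[N+:5](\C)[N-:7]C1CC1.FC(F)[C:6]#[CH:2]>>C[N:4]1[N:5](C)[N:7](C2CC2)[CH:2]=[C:6]1C(F)F`. The step drawn here, read from left to right, is a 1,3-dipolar cycloaddition of an azimine to an alkyne.

Take the azimine, `C/[N:4]=[N+:5](\C)[N-:7]C1CC1`, atom by atom. Its chain of three nitrogens runs N4, N5, N7. N4, at one end, carries a methyl group and is drawn with a double bond to N5. The central atom, N5, carries a second methyl group and a formal positive charge. N7, at the other end, carries a formal negative charge and a cyclopropyl group, a ring of three carbons attached through one of them. So each nitrogen of the chain bears a substituent.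

Now the alkyne, `[CH:2]#[C:6]C(F)F`. Its two carbons are joined by a triple bond. C6 bears a difluoromethyl group, a carbon with two fluorines and one hydrogen. C2 bears a hydrogen, so the alkyne is terminal.

Next, compare these two molecules with the product, `C[N:4]1[C:6](C(F)F)=[CH:2][N:7](C2CC2)[N:5]1C`, and ask what has to change. Two bonds form: N4-C6 and N7-C2. Each end of the nitrogen chain thus takes one alkyne carbon. The nitrogen with the methyl group goes to the carbon with the difluoromethyl group, and the nitrogen with the cyclopropyl group goes to the carbon with the hydrogen. N4-N5 drops to a single bond. C6-C2 goes from the triple bond of the alkyne to a double bond in the product. N5-N7 is drawn single on both sides of the arrow. The formal charges on N5 and N7 are gone in the product, which is a ring running through N4, N5, N7, C2 and C6. Every substituent stays where it was: methyl groups on N4 and N5, the cyclopropyl group on N7, the difluoromethyl group on C6, the hydrogen on C2.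

At the saddle point the reacting atoms form a ring of five atoms. The calculation followed the path from that point down to both its ends.

Energies are electronic, at B3LYP-D3(BJ)/def2-SVP in the gas phase, counted from the complex of the two partners; how far a bond has come means the share made of its change in Wiberg bond order between the path's two ends. 15.9 kcal/mol up to the saddle point, -45.0 kcal/mol from end to end of the path. The saddle point has N4-C6 at 2.18 Å (bond order 0.33) and N7-C2 at 2.11 Å (bond order 0.36). 32%: so far, on the mean, the two forming bonds have come at the saddle point; over 158 steps of the class, computed alike, the median is 30%, and the middle eight tenths run from 28% to 32%: this step lies at the upper edge of that span, within a point of its end. These steps split at their median reaction energy, -51.5 kcal/mol: the more downhill half has its saddle points at a median of 29%, the other half at 30%: within a point of each other: in this class the two halves do not part; this step is of the less downhill half. Its class beside two others computed alike, in the order of their median reaction energies; each gives that median and the median of how far the bonds have come at the saddle points: this step's class, 158 steps: -51.5 kcal/mol, 30%; a [3,3]-sigmatropic rearrangement of an allylic imidate to an amide (the Overman type), 90 steps: -19.1 kcal/mol, 45%; a loss of dinitrogen from a 2,5-disubstituted tetrazole to a nitrile imine, 74 steps: +20.4 kcal/mol, 68%. Within 2 points of the median of this step's class: there lie eight of ten or more of its steps, and so much a next step of the class has to allow for.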